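`CC(=O)[C:5]#[N+:6][N-:2]C.C[C:1](C1CC1)=[CH2:8]`

Exam question: what numbers can stand for the barrier of this step, and what does each one count?

The bonds to be made are C5-C8 and N2-C1, in the step `CC(=O)[C:5]#[N+:6][N-:2]C.C[C:1](C1CC1)=[CH2:8]>>CC(=O)[C:5]1=[N:6][N:2](C)[C@:1](C)(C2CC2)[CH2:8]1`. The drawing shows no bond that breaks outright. C8-C1 drops to a single bond, and C5-N6 goes from triple as drawn to double. The product carries a ring of five atoms, with the acetyl group on C5 and the methyl and cyclopropyl groups on C1. The step drawn here, read from left to right, is a 1,3-dipolar cycloaddition of a nitrile imine to an alkene.

How high is the saddle point between these two ends? Which kind of energy does the number carry, and from which zero is it counted?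

Unless something else is named, an energy here is an electronic energy at ωB97M-V/def2-TZVP on geometries from B3LYP-D3(BJ)/def2-SVP in the gas phase and a barrier is counted from the separated molecules. On that convention the calculation arrives at a barrier that comes to 4.7 kcal/mol above the separated molecules, in electronic energy at ωB97M-V/def2-TZVP//B3LYP-D3(BJ)/def2-SVP in the gas phase.

Now the kind of energy. Zero-point energy comes next, and with it the step has a barrier that comes to 5.2 kcal/mol above the separated molecules, in electronic energy with zero-point energy at ωB97M-V/def2-TZVP//B3LYP-D3(BJ)/def2-SVP in the gas phase. Enthalpy brings a barrier that comes to 5.1 kcal/mol above the separated molecules, in enthalpy at ωB97M-V/def2-TZVP//B3LYP-D3(BJ)/def2-SVP in the gas phase. The harmonic treatment of free energy brings a barrier that comes to 16.8 kcal/mol above the separated molecules, in free energy (harmonic, 1 atm) at ωB97M-V/def2-TZVP//B3LYP-D3(BJ)/def2-SVP in the gas phase.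

The treatment of low modes after Grimme gives each vibration an entropy between that of a harmonic oscillator and that of a free rotor, closer to the rotor the softer the vibration, while zero-point energy and enthalpy stay harmonic. With that treatment the climb comes out as a barrier that comes to 18.2 kcal/mol above the separated molecules, in free energy (low modes after Grimme, 1 atm) at ωB97M-V/def2-TZVP//B3LYP-D3(BJ)/def2-SVP in the gas phase.

The last choice is the standard state. The harmonic treatment then shows a barrier that comes to 14.9 kcal/mol above the separated molecules, in free energy (harmonic, 1 M) at ωB97M-V/def2-TZVP//B3LYP-D3(BJ)/def2-SVP in the gas phase, and the treatment after Grimme shows a barrier that comes to 16.3 kcal/mol above the separated molecules, in free energy (low modes after Grimme, 1 M) at ωB97M-V/def2-TZVP//B3LYP-D3(BJ)/def2-SVP in the gas phase.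

From where is the barrier counted? A second starting point gives the step a barrier that comes to 9.1 kcal/mol above the complex of the two partners, in electronic energy at ωB97M-V/def2-TZVP//B3LYP-D3(BJ)/def2-SVP in the gas phase. Counted from the complex of the two partners the barrier in electronic energy at B3LYP-D3(BJ)/def2-SVP in the gas phase is 7.0 kcal/mol higher than counted from the separated molecules. Keep basis-set superposition in mind: with a double-zeta basis, partners that sit close use each other's basis functions, so the complex and the saddle point both come out a few kcal/mol too low relative to the separated molecules. The same complex as zero gives, for free energy, a barrier that comes to 10.7 kcal/mol above the complex of the two partners, in free energy (harmonic, 1 atm) at ωB97M-V/def2-TZVP//B3LYP-D3(BJ)/def2-SVP in the gas phase.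

Where does the step lead? The path has a reaction energy that comes to -62.0 kcal/mol between the minima at the two ends of the path, in electronic energy at B3LYP-D3(BJ)/def2-SVP in the gas phase. It also has a reaction energy that comes to -68.7 kcal/mol between the minima at the two ends of the path, in electronic energy at ωB97M-V/def2-TZVP//B3LYP-D3(BJ)/def2-SVP in the gas phase.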